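What happens to this aryl-substituted diene, and how high is the climb?

Let us begin with the drawing: `C/[CH:6]=[CH:4]/[CH2:5][CH2:2]/[CH:3]=[CH:1]/c1ccc(O)cc1>>C[C@H:6]([CH:4]=[CH2:5])[C@H:1](c1ccc(O)cc1)[CH:3]=[CH2:2]`. C6 carries a methyl group and C1 carries a para-hydroxyphenyl ring. C6 is doubly bonded to C4, and C1 is doubly bonded to C3. C4 is joined to C5 and C3 is joined to C2, and C5 and C2 are the two methylene carbons in the middle of the chain. C5-C2 breaks and C6-C1 forms. In the drawing C4-C5 rises to a double bond and C2-C3 rises to a double bond, while C6-C4 drops to a single bond and C3-C1 drops to a single bond. The step drawn here, read from left to right, is a Cope rearrangement.

Now, what could one foresee from these structures? The forecaster reasoned that the reactant gains from the ring's conjugation with the C3-C1 double bond and that the product gives it up. The step should therefore come out roughly thermoneutral, and that should put the transition state near the middle of the path. The forecaster expected the breaking of C5-C2 and the forming of C6-C1 to go together. The aryl group on C1 might loosen the structure a little, but the forecaster judged that this would fall short of a stepwise path; it expected a single stage through one transition state. The forecaster argued that the conjugation in the reactant would add a little to the barrier and that the methyl group would take a little away.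

Now to the calculation. For all that comes, unless the sentence names something else, read every energy as electronic energy at B3LYP-D3(BJ)/def2-SVP in the gas phase and every barrier as measured from the minimum at the reactant end of the path. Also, by bond order is meant the Wiberg bond order in the IAO basis, by charge the IAO charge. At the saddle point, C1, C3, C2, C5, C4 and C6 form a ring of six atoms lying roughly as in the chair form of cyclohexane.

Where does the transition state lie? The transition state is reached at 52% of the stretch of the path in which the bonds change. The bonds to watch around that summit are C6-C1 and C5-C2. 51% of the way along the stretch of the path in which the bonds change, the electronic energy at B3LYP-D3(BJ)/def2-SVP in the gas phase lies 33.9 kcal/mol above the minimum at the reactant end of the path; C6-C1 measures 2.18 Å (bond order 0.41), C5-C2 measures 2.24 Å (0.37). For its place on the path, the blind forecast that the transition state would be central holds: early or late is judged here by the bond orders: on average the two forming and breaking bonds have come 55% of their way at the transition state (early under 40%, late over 60%), which makes it central; the place on the way, in per cent of the stretch, is a second measure.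

How high is the summit? The calculation with the second functional gives a 39.3 kcal/mol barrier in electronic energy above the minimum at the reactant end of the path at ωB97M-V/def2-TZVP//B3LYP-D3(BJ)/def2-SVP in the gas phase. Beside it stands a 33.9 kcal/mol barrier in electronic energy above the minimum at the reactant end of the path at B3LYP-D3(BJ)/def2-SVP in the gas phase. The blind forecast of 33.0 kcal/mol for the barrier in electronic energy above the minimum at the reactant end of the path at B3LYP-D3(BJ)/def2-SVP in the gas phase proved 0.9 kcal/mol too low, which counts as a hit.

The blind forecast that the path would run in one stage holds: the path has a single stage. C6-C1 is half changed at 56% of the stretch of the path in which the bonds change, and C5-C2 is half changed at 42% of that stretch. As for the timing of the two bonds, the blind forecast that the two bonds would change together along the path is one that the numbers lean against: they put the breaking of C5-C2 ahead of the forming of C6-C1, though not by enough on every measure for a firm call.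

Look again at C6-C1 and C5-C2. 76% of the way along the stretch of the path in which the bonds change, the electronic energy at B3LYP-D3(BJ)/def2-SVP in the gas phase lies 27.4 kcal/mol above the minimum at the reactant end of the path; C6-C1 measures 1.89 Å (bond order 0.73), C5-C2 measures 2.50 Å (0.11). From the point at 76% of that stretch the energy has 19.2 kcal/mol yet to fall to the minimum at the product end of the path. The whole step carries an 8.2 kcal/mol reaction energy in electronic energy between the minima at the two ends of the path at B3LYP-D3(BJ)/def2-SVP in the gas phase. At this level the step comes out further uphill than the roughly thermoneutral one that the forecaster expected.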